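`c1coc([C:1]2=[CH:5][C@H:8]3O[C@@H:3]2[CH:4]=[CH:2]3)c1`

What becomes of C3-C4 and C8-C2 in `c1coc([C:1]2=[CH:5][C@H:8]3O[C@@H:3]2[CH:4]=[CH:2]3)c1>>[CH:2]#[CH:4].c1coc(-[c:1]2[cH:3]o[cH:8][cH:5]2)c1`, and which other bonds change?

The step drawn here, read from left to right, is a retro-Diels-Alder loss of an alkyne from a 7-oxanorbornadiene to a furan.

Start with those two bonds: C3-C4 and C8-C2 both break, and no bond forms between atoms that are apart in the reactant. To see where they lie, read the molecule on the left. Six carbons, C1, C5, C8, C2, C4 and C3, make up a six-membered ring, and one oxygen bridges two opposite atoms of that ring, C3 and C8. The ring holds two double bonds, C1-C5 and C2-C4. C1 carries the one substituent, a furan ring joined through the carbon next to its oxygen. C5, C2 and C4 each bear one hydrogen, and so do the bridged atoms C3 and C8. Nothing else sits at the reacting atoms.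

The two bonds that break are the ones tying C2 and C4 to the bridged atoms. With both gone, C2 and C4 leave as a two-carbon fragment, and C2-C4 rises to a triple bond. On the other side of the six-membered ring, C1-C5 drops to a single bond. C3-C1 rises to a double bond, and C5-C8 rises to a double bond as well. The oxygen keeps its two bonds, to C3 and to C8. The furan ring on C1 is drawn unchanged on both sides.

What is new on the right is acetylene, with one hydrogen on each carbon, and a second furan ring made of C1, C5, C8, C3 and the bridging oxygen, in which C3, C5 and C8 each bear one hydrogen and C1 bears the old furan ring.

Both barriers count from the reactant at its lowest located minimum, at B3LYP-D3(BJ)/def2-SVP in the gas phase, with geometries and harmonic frequencies of that level; in this class one molecule passes through the saddle point. Zero-point energy is what a molecule's vibrations keep at absolute zero; a barrier takes in its change from starting point to saddle point. In electronic energy 37.9 kcal/mol, with zero-point energy 34.6 kcal/mol: this reaction's correction comes to -3.3 kcal/mol. 196 reactions counted for the class: a median correction of -2.9 kcal/mol, four in five between -3.4 kcal/mol and -2.3 kcal/mol. Taking 2.9 kcal/mol off the electronic barrier of each of these reactions gave the one with zero-point energy to within 0.6 kcal/mol in at least four cases in five: the margin to keep. Here: 35.0 kcal/mol with the median correction, 34.6 kcal/mol by the calculation: 0.4 kcal/mol apart, inside the margin.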